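Bonds first, and here is the step: `[Ru:2]<-1(<-[CH2:1]=[CH:3]1CCC1C(c2c(cccc2)C(C=1C)=O)=O)(<-[P](C1CCCCC1)(C1CCCCC1)C1CCCCC1)([Cl])([Cl])=[CH:4]C>>[Ru:2]1(<-[P](C2CCCCC2)(C2CCCCC2)C2CCCCC2)([C@@H:4](C)[CH2:1][C@H:3]1CCC1C(c2c(C(C=1C)=O)cccc2)=O)([Cl])[Cl]`. In the drawing C4-C1 forms; the side-on hold of the alkene gives way to a bond from C3 to Ru2. What happens here is a cycloaddition of a bound alkene to a ruthenium-carbon double bond. The ligands on Ru2 at the start include tricyclohexylphosphine and two chloride ligands. Behind structures and energies stands the neural network potential OrbMol v2; OrbMol v2 was fitted to ωB97M-V/def2-TZVPD, and a small network trained at that level on like steps corrected energies and geometries alike. C4 carries a methyl group and C3 a tether ending in a methylnaphthoquinone, while C1 is the bare end of the alkene. The product is a metallacyclobutane, with Ru2, C4, C1 and C3 in a four-membered ring. Though it is not drawn, at the end C1 is in contact with Ru2.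

The forecaster had the structures, the type of step, the method and a remark on the start, but no number. The forecaster reasoned that the alkene was already held side-on, leaving no ligand to lose, and that the work lay in rotating the alkene into line with the carbene, pulling C1 towards C4 and turning both metal-carbon contacts into full sigma bonds. It judged this orientation favourable, with the electrophilic C4 meeting the unhindered terminal C1. It reasoned that the tricyclohexylphosphine, a strong donor but short of the best carbene-type ligands, supported the compact ring only moderately (it mistakenly called that ring electron-rich, though the ruthenium in it is electron-poor), and it expected some energy cost as the chlorides moved towards opposite sides of the metal. It expected the substituents on both metal-bound carbons to press against the cyclohexyl groups, lifting the saddle point and the product slightly, while the remote quinone-like ring did little electronically. It therefore settled on a modest barrier. It judged that the new carbon-carbon sigma bond largely offset the ring strain and the lost metal-carbon multiple bond, leaving the ring slightly uphill of the bound alkene. It placed the saddle point fairly late on this nearly neutral path, with C4-C1 still long.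

Now for what came out. The measure is gas-phase electronic energy, from the first minimum. The step has to cross a 1.4 kcal/mol barrier. The barrier rests on one initial conformer. The guess of 10.0 kcal/mol for the barrier was 8.6 kcal/mol too high. The step ends 2.9 kcal/mol below its start. For end minus start the guess stood at 3.0 kcal/mol, 5.9 kcal/mol too high. The electronic energies hold no zero-point energy, and one barrier of the step, forward or back, is near the method's error.

On to the geometry. C4-C1 goes from 2.06 Å at the transition state to 1.57 Å at the end. The guess of 2.14 Å for C4-C1 at the saddle point lay 0.08 Å too long. Around the ring, C3-C1 is 1.37 Å at the start, 1.42 Å at the transition state and 1.59 Å at the end. Ru2-C4 runs from 1.81 Å at the start to 1.85 Å in the transition state and to 1.97 Å at the end. At the saddle point Ru2-C3 is 2.13 Å, at the end 1.94 Å, and at the transition state Ru2-C1 is 2.25 Å, at the end 2.20 Å. The angle C4-Ru2-C3 moves from 103° through 96° at the saddle point to 88°. The complex was treated as a singlet at all three points. The earlier and later steps of the cycle were left out.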